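In the drawing `C[C@H:9]1[C:7](=[O:3])[CH2:5][CH:6]=[C:2]1c1ccccc1F>>C/[CH:9]=[C:2](\c1ccccc1F)[CH:6]=[CH2:5].[C-:7]#[O+:3]`, a methyl group and a hydrogen sit on C9, an ortho-fluorophenyl group sits on C2 right beside it, and C5 is a plain methylene on the other side of the carbonyl carbon C7. As drawn, from left to right, this step is a cheletropic loss of carbon monoxide from a cyclic ketone to a diene. The left side is one molecule, `C[C@H:9]1[C:7](=[O:3])[CH2:5][CH:6]=[C:2]1c1ccccc1F`, a five-membered ring ketone with one double bond in the ring and one drawn stereocentre. The right side is two molecules. One is the open-chain diene `[CH2:5]=[CH:6]/[C:2](=[CH:9]/C)c1ccccc1F`, and the other is carbon monoxide, `[C-:7]#[O+:3]`, built from C7 and O3. Two bonds break, C9-C7 and C5-C7, and both belong to the carbonyl carbon. No bond forms between atoms that were unbonded on the left. The remaining changes are changes of bond order among atoms already joined. C9-C2 rises to a double bond, and C6-C5 rises to a double bond. C2-C6 drops to a single bond. C7-O3 rises to a triple bond, drawn with a formal minus charge on C7 and a formal plus charge on O3. In the diene, C9 is a double-bond carbon carrying the methyl group, C2 is the inner carbon carrying the ortho-fluorophenyl group, and C5 is the methylene end. The class is one in which one molecule becomes two; both reaction energies are differences between the separate, relaxed molecules of the two sides, product side less reactant side; everything here is at B3LYP-D3(BJ)/def2-SVP in the gas phase, the geometries and harmonic frequencies too. This step's reaction energy is 30.4 kcal/mol in electronic energy and 26.1 kcal/mol with zero-point energy: a correction of -4.3 kcal/mol. The correction is a change in zero-point energy, the energy that every vibration keeps even at absolute zero: one molecule ends as two, so some vibrations have turned into free motion, and the product side holds less zero-point energy. Over all 8,144 computed steps in which one molecule becomes two, whatever their class, none larger than 24 non-hydrogen atoms, the median correction is -3.8 kcal/mol, four in five from -5.0 kcal/mol to -2.4 kcal/mol; where no class is known, take 3.8 kcal/mol off the electronic reaction energy and keep a margin of 1.4 kcal/mol. Among 454 counted steps of this class the median correction is -4.1 kcal/mol; -4.3 kcal/mol to -3.8 kcal/mol holds four in five; this step lies at the lower end of that range. On a further step of the class the estimate of the reaction energy with zero-point energy is its electronic reaction energy less 4.1 kcal/mol, give or take 0.3 kcal/mol, that range's farthest reach from its median; both margins are on the correction between the two kinds of energy, neither on the level's own error. For this step the coarser estimate is 26.6 kcal/mol, the computed value 26.1 kcal/mol: 0.5 kcal/mol away, inside the coarser rule's margin of 1.4 kcal/mol. Worked with the class's median, 30.4 kcal/mol less 4.1 kcal/mol comes to 26.3 kcal/mol, 0.2 kcal/mol from the computed 26.1 kcal/mol, inside the class's margin of 0.3 kcal/mol; here the class's rule comes nearer. This step's electronic reaction energy is better taken from ωB97M-V/def2-TZVP, which on the same geometries gives +25.1 kcal/mol.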